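Trust the drawing first and nothing else. In `COC[C@@H]1[C@@H](C(=O)OC)[C@H:4]2[CH:2]=[CH:8][C@@H:6]1[N:3]=[N:5]2` the ester group stands on the ring carbon bonded to C4, and the methoxymethyl group stands on the ring carbon bonded to C6. Neither group sits on a reacting atom itself. C4 and C6 are the bridgeheads. Each carries one nitrogen of the azo bridge, N3 on C6 and N5 on C4, and each is bonded to one carbon of the C2-C8 bridge, which is drawn as a double bond.

The step as drawn is `COC[C@@H]1[C@@H](C(=O)OC)[C@H:4]2[CH:2]=[CH:8][C@@H:6]1[N:3]=[N:5]2>>COC[C@@H]1[C@@H](C(=O)OC)[CH:4]=[CH:2][CH:8]=[CH:6]1.[N:3]#[N:5]`.

The step drawn here, read from left to right, is a retro-Diels-Alder loss of dinitrogen from the bicyclic adduct of an azine and an alkene.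

C6-N3 breaks and N5-C4 breaks. C4-C2 rises to a double bond, C6-C8 rises to a double bond, N3-N5 rises to a triple bond, and C2-C8 drops to a single bond. What remains of the carbon skeleton is a six-membered ring.

The forecaster reasoned that the electrons would move in a cycle, and that one smooth stage should carry the path with no intermediate plateau. The forecaster mistakenly pictured C4 and C6 as equivalent bridgeheads; they are only similar, since their neighboring ring carbons carry different groups. The forecaster reasoned that neither substituent would be conjugated with a reacting center. The two carbon-nitrogen bonds should lengthen together, since the cyclic array of orbitals would force them to stretch in concert. Forming the triple bond and a stable diene should release a great deal of energy, and the transition state should therefore come early. A barrier should remain all the same, since two carbon-nitrogen bonds would have to break partway.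

Now for the path itself, taken one claim at a time. Unless something else is named, an energy here is an electronic energy at B3LYP-D3(BJ)/def2-SVP in the gas phase, and a barrier is counted from the minimum at the reactant end of the path. By bond order is meant the Wiberg bond order in the IAO basis, by charge the IAO charge.

Where do C6-N3 and N5-C4 stand at the near end of the stretch? 1% into the stretch of the path in which the bonds change, the electronic energy at B3LYP-D3(BJ)/def2-SVP in the gas phase stands at 1.2 kcal/mol above the minimum at the reactant end of the path; C6-N3 is 1.57 Å long (bond order 0.88), N5-C4 is 1.58 Å long (0.87).

Where along the stretch does the transition state sit? The transition state comes at 25% of the stretch of the path in which the bonds change. The blind forecast that the transition state would be early holds: judged by how far the bond changes have come at the transition state, 36% on average (under 40% early, over 60% late), the transition state is early; the per cent of the stretch says where it lies on the way, which is another measure.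

Does one of C6-N3 and N5-C4 break ahead of the other? The blind forecast that the two bonds would change together along the path holds: along the path N5-C4 and C6-N3 change together. At the transition state, N5-C4 and C6-N3 are about equally far along.

Does an intermediate interrupt the path? The blind forecast that the path would run in one stage holds: the path runs in one stage.

How high is the pass over which N3 and N5 leave? The calculation gives a barrier of 10.1 kcal/mol in electronic energy above the minimum at the reactant end of the path at ωB97M-V/def2-TZVP//B3LYP-D3(BJ)/def2-SVP in the gas phase. The path's own figure is a barrier of 6.6 kcal/mol in electronic energy above the minimum at the reactant end of the path at B3LYP-D3(BJ)/def2-SVP in the gas phase. The blind forecast of 28.0 kcal/mol for the barrier in electronic energy above the minimum at the reactant end of the path at B3LYP-D3(BJ)/def2-SVP in the gas phase lies 21.4 kcal/mol over the calculated value.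

And what is left of C6-N3 and N5-C4 at the far end of the stretch? 99% into the stretch of the path in which the bonds change, the electronic energy at B3LYP-D3(BJ)/def2-SVP in the gas phase stands at 24.0 kcal/mol below the minimum at the reactant end of the path; C6-N3 is 2.55 Å long (bond order 0.05), N5-C4 is 2.51 Å long (0.05).

The point at 99% of that stretch is not the path's end: its energy stands 12.8 kcal/mol above the minimum at the product end of the path. The calculation puts down a reaction energy in electronic energy between the minima at the two ends of the path at B3LYP-D3(BJ)/def2-SVP in the gas phase that comes to -36.8 kcal/mol.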